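`CC[C:3]#[N+:4][O-:8].CO/[CH:9]=[CH:2]/C#N`

Bonds to make: C3-C9 and O8-C2. These are the two new sigma bonds, and nothing breaks outright as drawn. C3-N4 drops from a triple to a double bond, and C9-C2 drops to a single bond. N4-O8 is drawn as a single bond on both sides of the arrow.

Now the molecules. One is `CC[C:3]#[N+:4][O-:8]`, a chain of three heavy atoms, C3, N4 and O8, with a formal plus charge on N4 and a formal minus charge on O8. The molecule is neutral overall. C3 has one substituent, an ethyl group, joined through its methylene carbon.

The other is `CO/[CH:9]=[CH:2]/C#N`, an alkene with one hydrogen on each of C9 and C2. C9 carries a methoxy group, joined through the oxygen. C2 carries a cyano group, joined through the cyano carbon. The methoxy and cyano groups are drawn trans across the double bond.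

The pairing as drawn: C3 goes to C9, the methoxy end of the alkene, and O8 goes to C2, the cyano end. At the transition state the reacting atoms form a ring of five atoms: C3, N4, O8, C2 and C9.

The product is `CC[C:3]1=[N:4][O:8][C@H:2](C#N)[C@H:9]1OC`, and it carries no formal charges. Walking round its five-membered ring: C3 is double-bonded to N4, N4 is joined to O8, O8 to C2, C2 to C9, and C9 back to C3. The ethyl group stays on C3, which is now a ring carbon. The cyano group stays on C2, right next to the ring oxygen. The methoxy group stays on C9, between C2 and C3. C2 and C9 each keep their hydrogen, and both are drawn as stereocentres.

This reaction's class has a card, which rests on 33 reactions of our own computing; each is, as drawn, a 1,3-dipolar cycloaddition of a nitrile oxide to an alkene, and has a path that joins its two ends; all of them pair a nitrile oxide with an (E)-1,2-disubstituted alkene, and vary in the group on the nitrile oxide's carbon and in the (E) group on the beta carbon of the unsaturated nitrile. A barrier counts from the separated molecules; all energies are electronic, at ωB97M-V/def2-TZVP//B3LYP-D3(BJ)/def2-SVP in the gas phase. The card's median barrier is 14.0 kcal/mol, and eight of ten of its barriers lie between 10.8 kcal/mol and 21.3 kcal/mol. With each member left out in turn, the median of the others misses its barrier by 4.5 kcal/mol on the mean and comes within two kcal/mol for 9% of them. Made without this reaction, the estimate is 14.0 kcal/mol. Computed for this reaction itself, the barrier is 18.9 kcal/mol. Against the card's middle eight tenths this barrier lies inside the span. The estimate missed by 4.9 kcal/mol, too low; that is about as large as the card's mean error of 4.5 kcal/mol. At the saddle point, C3-C9: between 2.04 Å and 2.20 Å in eight of ten of the card's reactions, 2.14 Å by the card's estimate, 2.04 Å in the calculation; O8-C2: between 2.25 Å and 2.45 Å in eight of ten of the card's reactions, 2.31 Å by the card's estimate, 2.32 Å in the calculation. Judged by how far the bond changes have come, the transition state is early.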